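Drawn out, the step is `CC(C)(C)[C:6]#[N+:2][N-:1]/[C:9](C)=[N:7]/C1CC1>>CC(C)(C)[c:6]1[n:7](C2CC2)[c:9](C)[n:1][n:2]1`, with a tert-butyl group on C6 and a cyclopropyl group on N7. As drawn, from left to right, this step is a ring closure of an N-imidoyl nitrile imine to a 4H-1,2,4-triazole. The reactant is an open chain whose backbone runs C6, N2, N1, C9, N7. C6 has no bond to hydrogen and is joined to N2 by a triple bond. N2 carries the formal positive charge, and N1, its singly bonded neighbour, carries the formal negative charge. N1 is singly bonded to C9, which bears a methyl group and is doubly bonded to N7. One bond forms, C6-N7, between the two ends of that backbone. C9-N7 drops to a single bond and N1-C9 rises to a double bond. C6-N2, triple in the reactant, is a double bond in the product. New in the product is a five-membered ring with no formal charges, in which C6 bears the tert-butyl group beside its two ring bonds and N7 bears the cyclopropyl group beside its two. In the steps of this class one molecule passes through the saddle point; either barrier is a height above the reactant at its lowest located minimum; energies, harmonic frequencies and geometries are from B3LYP-D3(BJ)/def2-SVP, gas phase. The energy that vibrations keep at absolute zero, the zero-point energy, differs between starting point and saddle point: that difference is added to the electronic barrier. This step's barrier goes from 4.3 kcal/mol in electronic energy to 4.0 kcal/mol with zero-point energy: by -0.3 kcal/mol. The median of the corrections over 65 counted steps of this class is -0.5 kcal/mol; between -0.6 kcal/mol and -0.4 kcal/mol lie four of five; the step told here lies over that range. On a further step of the class take 0.5 kcal/mol off the electronic barrier and keep a margin of 0.1 kcal/mol: that held in at least four of five counted steps. The rule's answer for this step is 3.8 kcal/mol, the calculated barrier 4.0 kcal/mol; they part by 0.2 kcal/mol: outside the margin.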